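Problem as set. Take the rearrangement `C=C1N/[C:3]1=[CH:9]/[O:6][CH3:1]>>C=C1N[C:3]1([CH:9]=[O:6])[CH3:1]`, in which a methyl group changes its point of attachment inside one molecule. How high is the barrier, and which of the two bonds to the methyl carbon, C1-O6 or C1-C3, has come further at the transition state? On the convention wanted: barriers are counted from the reactant as the data set optimised it on its own; unless something else is named they are given in electronic energy, in the gas phase, at B3LYP-D3/TZVP. The saddle point and the energies, at B3LYP-D3/TZVP, come from the RGD1 data set, which assigned the saddle point to this reaction with a trained classifier and reports no path followed from it at a DFT level; ours, on the data set's geometries, are the bond orders and charges, at B3LYP-D3(BJ)/def2-SVP. The data set lists this step in the opposite direction: the side told here as the reactant is the one that it lists as the product, and the barrier told here is counted from the data set's own energies of the saddle point and of that side.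

Solution. I read the structures before anything else. The reactant `C=C1N/[C:3]1=[CH:9]/[O:6][CH3:1]` is a three-membered ring of two carbons and a nitrogen. One ring carbon bears an exocyclic methylene group. The other ring carbon is C3, and it is doubly bonded to C9 outside the ring. C9 bears one hydrogen and the oxygen O6, and O6 bears the methyl carbon C1. In the product `C=C1N[C:3]1([CH3:1])[CH:9]=[O:6]` the ring and the methylene group are unchanged as drawn, but C3 now bears both the methyl group and an aldehyde group made of C9 and O6.

That fixes the list of bonds. C1-O6 breaks. C1-C3 forms. C3-C9 drops to a single bond. C9-O6 rises to a double bond. The atoms involved are C1, O6, C9 and C3, and they make a ring of four atoms at the transition state. So the methyl carbon is handed from one terminus of a three-atom unit to the other, within one molecule.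

What does the height of the barrier look like from the structures alone? The forecaster reasoned that a four-centre alkyl shift should be costly, since the migrating carbon could not keep good overlap with both termini at once. It reasoned that the energy of the new carbonyl group would only be collected late. The forecaster thought the small ring would make a fourth substituent on C3 cheaper to build, and it thought the nitrogen lone pair could support positive character at C3. The approach of the methyl group to C3 was expected to be hindered, so the barrier was expected to come out only somewhat under that of the unsubstituted parent rearrangement.

For this case the calculation gives a barrier in electronic energy at B3LYP-D3/TZVP in the gas phase (above the reactant as the data set optimised it on its own) that comes to 63.1 kcal/mol. On the barrier: the blind forecast of 56.0 kcal/mol for the barrier in electronic energy at B3LYP-D3/TZVP in the gas phase (above the reactant as the data set optimised it on its own) lies 7.1 kcal/mol under the calculated value. The balance between the two sides is a reaction energy in electronic energy at B3LYP-D3/TZVP in the gas phase (between the molecules of the two sides, each as the data set optimised it on its own) that comes to -30.5 kcal/mol. For the way back the calculation gives a reverse barrier of 93.5 kcal/mol in electronic energy at B3LYP-D3/TZVP in the gas phase (above the product as the data set optimised it on its own).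

Next question: what does the four-membered arrangement look like at the saddle point? The forecaster pictured a roughly symmetric bridge with both partial bonds stretched. It reasoned that the new bond to C3 should be the longer of the two, since bonds between two carbons are longer than those between carbon and oxygen. It also expected the saddle point to be reached with the new bond under its middle stage.

The calculated geometry has C1-O6 at 2.13 Å and C1-C3 at 2.47 Å at the transition state. On the breaking bond: the forecast of 2.00 Å for C1-O6 is 0.13 Å shorter than the calculated value and counts as a hit. On the forming bond: the forecast of 2.15 Å for C1-C3 is 0.32 Å shorter than the calculated value.

Lengths of different bond types are awkward to set against each other, so I go to bond orders for the second part of the question. A note on what these are: the charges are IAO charges and the bond orders are of Wiberg's kind, in the IAO basis, at B3LYP-D3(BJ)/def2-SVP on the data set's geometries. The methyl carbon shows a C1-O6 bond order of 0.38 at the transition state and a C1-C3 bond order of 0.35. The skeleton of the three-atom unit shows a C3-C9 bond order of 1.27 and a C9-O6 bond order of 1.60. As shares of the change between reactant and product: C1-O6 has made 61% of its change in bond order, and C1-C3 has made 35% of its change in bond order. On the comparison asked for: at the transition state, C1-C3 is less advanced than C1-O6. On the position of the saddle point: the two forming and breaking bonds have made 48% of their change in bond order on average at the transition state, and the saddle point is central.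

The answer: a barrier of 63.1 kcal/mol in electronic energy at B3LYP-D3/TZVP in the gas phase (above the reactant as the data set optimised it on its own); C1-O6 further along than C1-C3 at the transition state.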